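What do the drawn structures offer? The reaction as drawn is `c1cccc(/N=C(/N=C2/[N:9](CCC2)[CH3:5])N2CCOCC2)c1.c12C(=O)[N:4]([O:3])C(c1cccc2)=O>>C1C[N:9](/C(C1)=N/C(N1CCOCC1)=N/c1ccccc1)[CH2:5].C1(c2ccccc2C(=O)[N:4]1[OH:3])=O`. H5 sits on C5, the methyl carbon on the ring nitrogen N9 of the substrate. The phthalimide oxyl carries O3 on N4. C5-H5 breaks and H5-O3 forms.

This is a hydrogen atom transfer to the phthalimide N-oxyl radical.

What could one say of this step from the drawings alone? The forecaster had the structures, the changing bonds, the method and what was asked, and no number.

The forecaster reasoned that the new oxygen-hydrogen bond would be only moderately strong. The forecaster reasoned that the lone pair of N9 would weaken C5-H5 by stabilising the developing carbon radical. It reasoned that this lone pair was partly committed to the extended amidine system, so that the stabilisation would be less than in a simple tertiary amine.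

The forecaster expected the nitrogen-bearing fragment to pass some charge to the oxyl at the saddle point, which should lower the barrier relative to a plain alkane-type hydrogen. The forecaster argued that the lost attraction between the partners should add to the barrier. It expected a real intrinsic barrier to remain for a transfer of this kind. The forecaster inferred one value for the barrier from these effects.

And the lengths at the transition state? The forecaster expected a fairly central saddle point. It expected the carbon-hydrogen distance to be stretched and the forming oxygen-hydrogen distance to be somewhat shorter in absolute terms, because oxygen should be smaller and its bond to hydrogen intrinsically shorter.

How high is the step, then?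

The coordinates and energies stem from OrbMol v2, a neural network potential. The potential was built to copy ωB97M-V with def2-TZVPD. A small network taught on like steps at the potential's target DFT level adjusted the electronic energies and left the geometries unchanged.

Numbers mean gas-phase electronic energy, measured from the complex of the two partners.

The calculation gives a 19.5 kcal/mol barrier. The blind forecast of 11.0 kcal/mol for the barrier lies 8.5 kcal/mol under the calculated value. The step also carries a reaction energy of 9.3 kcal/mol, between the minima at either end, where the products stay together as one complex. Only one starting conformer and arrangement of the partners was followed.

How long are the bonds beside the moving hydrogen? On the carbon side the optimised structures have C5-N9 of length 1.44 Å at the reactant end of the path, C5-N9 at 1.39 Å at the saddle and C5-N9 at 1.36 Å at the path's product end. On the oxyl side the computed values are N4-O3 at 1.25 Å in the path's first minimum, N4-O3 at 1.32 Å in the transition state and N4-O3 at 1.36 Å at the product end of the path.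

What of the bond that breaks? The reactant has C5-H5 measuring 1.09 Å at the start of the path, and the saddle point has a C5-H5 length of 1.30 Å at the saddle point. The guess of 1.29 Å for C5-H5 is 0.01 Å shorter than the calculated value.

And the bond that forms? The product has H5-O3 at 0.98 Å at the product end, and the saddle point has H5-O3 measuring 1.24 Å at the saddle. The guess of 1.22 Å for H5-O3 is 0.02 Å shorter than the calculated value. Zero-point energy is not part of the electronic energies, while a hydrogen moves in this step.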